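`C/[N:9]=[CH:8]/[C:3](OC(F)(F)F)=[N+:2]=[N-:7]`

A methyl group sits on N9, the imine nitrogen, and a trifluoromethoxy group sits on C3, the diazo carbon, with C8 between them carrying one hydrogen: `C/[N:9]=[CH:8]/[C:3](OC(F)(F)F)=[N+:2]=[N-:7]>>C[n:9]1[cH:8][c:3](OC(F)(F)F)[n:2][n:7]1`. As drawn, from left to right, this step is a ring closure of an alpha-diazoimine to a 1,2,3-triazole. The reactant is an open chain of five atoms running from N9 through C8, C3 and N2 to N7. As drawn, N9 is double-bonded to C8, C8 is single-bonded to C3, and the diazo unit runs C3, N2, N7 with double bonds, a formal positive charge on N2 and a formal negative charge on N7. The two chain ends, N9 and N7, are the atoms that meet: N9-N7 forms and closes the ring. N9-C8 and C3-N2 drop to single bonds, and C8-C3 rises to a double bond. The product is a five-membered ring of three nitrogens in a row, N9, N7 and N2, and two carbons, C8 and C3, and it is drawn with no formal charges. The level is B3LYP-D3(BJ)/def2-SVP throughout, and the kind of energy is electronic; the geometries are those optimised in the gas phase, and a solvent model enters by single-point energies on them; as its zero a barrier has the reactant at its lowest located minimum. This step has a barrier of 5.6 kcal/mol in a conductor-like polarizable continuum model of acetonitrile and one of 5.0 kcal/mol in the SMD (solvation model based on density) continuum model of acetonitrile: a change of -0.6 kcal/mol. In the class as counted, 92 steps, this change of model moves the barrier by -0.6 kcal/mol in the median; -0.7 kcal/mol to -0.4 kcal/mol covers eight of ten steps; this step is one of the counted; it lies within that span. Should a further step of the class come up, the class's rule gives that step's barrier in the SMD model of acetonitrile as the one in the conductor-like model of acetonitrile less 0.6 kcal/mol; the margin that goes with the estimate is 0.2 kcal/mol (so far does the span reach from its median); the margin takes up the spread of the shift: how near a continuum model comes to a real solvent is another matter. For the step at hand, 5.6 kcal/mol less 0.6 kcal/mol gives 5.0 kcal/mol, the very value computed in the SMD model of acetonitrile, to the tenth; without the 0.6 kcal/mol of the rule the gap is 0.6 kcal/mol.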